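`CCOC(=O)[C:1]1=[C:8](C)[CH2:2][N:7]=[N:6][CH2:9]1>>CCOC(=O)[C:1]([C:8](C)=[CH2:2])=[CH2:9].[N:7]#[N:6]`

`COc1ccc([C:1]2=[C:8](C)[CH2:2][N:7]=[N:6][CH2:9]2)cc1>>COc1ccc([C:1]([C:8](C)=[CH2:2])=[CH2:9])cc1.[N:7]#[N:6]`

One class holds both reactions shown: taken from left to right as drawn, either one is a retro-Diels-Alder loss of dinitrogen from a 3,6-dihydropyridazine to a diene.

The single change between the two: the ethoxycarbonyl member has an ethoxycarbonyl group on C1, and the 4-methoxyphenyl member has a 4-methoxyphenyl group there. The left-hand side of each reaction is one molecule, a six-membered ring with two adjacent nitrogens. Going round the ring: C1, C8, C2, N7, N6, C9, with double bonds between C1 and C8 and between N6 and N7. The right-hand side is two molecules: dinitrogen, made of N6 and N7, and an open-chain diene with the carbon sequence C9, C1, C8, C2. For both members, two bonds break: C2-N7 and C9-N6. C2-C8 rises to a double bond, and C1-C9 rises to a double bond. N6-N7 rises to a triple bond. C8-C1 drops to a single bond. No pair of atoms that is unbonded on the left-hand side is bonded on the right-hand side.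

The changed group sits on C1 on both sides, and C1 is itself an atom whose bonds change, as one end of C1-C9 and of C8-C1. C1 is also next to C9, one end of the breaking C9-N6 bond. The ethoxycarbonyl group is attached to C1 through its carbonyl carbon. The 4-methoxyphenyl group is attached through a benzene ring carbon, with the methoxy oxygen on the ring carbon opposite.

The structures of reactants and products were optimised once, in the gas phase, and both media use them; right-hand side less left-hand side, taken between the separate, relaxed molecules of the two sides: that is either member's reaction energy; which member has the lower, that is the more negative, reaction energy is said only for differences above 1.0 kcal/mol; the reaction energies compared are electronic ones, from the single level B3LYP-D3(BJ)/def2-SVP.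

For the reaction energy in the gas phase the calculation returns -25.8 kcal/mol for the ethoxycarbonyl member and -28.7 kcal/mol for the 4-methoxyphenyl member: the 4-methoxyphenyl member is lower in reaction energy by 2.9 kcal/mol.

The ethoxycarbonyl member's reaction energy in a conductor-like polarizable continuum model of toluene amounts to -23.9 kcal/mol, the 4-methoxyphenyl member's to -26.6 kcal/mol; the two differ by 2.7 kcal/mol, with the 4-methoxyphenyl member the lower.

Subtracting the ethoxycarbonyl member's reaction energy from the 4-methoxyphenyl member's gives the energy of a formal exchange: the 4-methoxyphenyl member's reaction forwards, the ethoxycarbonyl member's backwards.

Between the gas phase and the conductor-like model of toluene the shifts in reaction energy are +1.9 kcal/mol for the ethoxycarbonyl member, +2.1 kcal/mol for the 4-methoxyphenyl member; with its sign, the difference is -2.9 kcal/mol before and -2.7 kcal/mol after the change, 0.2 kcal/mol apart.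

In this class, where 315 pairs of 253 reactions are counted, a pair's difference changes by a median of 0.2 kcal/mol, against 1.7 kcal/mol for a reaction energy alone, both as sizes; in eight pairs out of ten the change is 0.4 kcal/mol or less; a lower member is named in the gas phase in 240 pairs; in the conductor-like model of toluene that member stays lower in 233, gives way in none, and the call is too close in 7; this pair is part of that count.

For one more pair from the class, take the difference in the conductor-like model of toluene to be its value in the gas phase: within 0.4 kcal/mol of that value eight times out of ten; of the 240 ranked pairs the ranking survives in 233; for a single reaction energy the median shift is 1.7 kcal/mol, two times the difference's 0.2 kcal/mol or more; what is measured is the change of medium, not the error of the continuum model.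

The rule, applied to this pair, misses by 0.2 kcal/mol, within the 0.4 kcal/mol allowed; the 4-methoxyphenyl member stays the lower member, in the gas phase and in the conductor-like model of toluene.

How often such an estimate holds was counted on some computed cases of the class; for further cases it may hold less often.

The gas-phase reaction energies are better taken from ωB97M-V/def2-TZVP, which on the same geometries gives -31.8 kcal/mol for the ethoxycarbonyl member and -34.4 kcal/mol for the 4-methoxyphenyl member.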